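`C[Si](C)(C)/[CH:2]=[CH:6]/[CH2:9][O:3][C:1]#[N:7]`

Two bonds carry this step. N7-C2 forms, and O3-C9 breaks. The starting molecule is `C[Si](C)(C)/[CH:2]=[CH:6]/[CH2:9][O:3][C:1]#[N:7]`, in which O3 links the methylene carbon C9 to the cyanate carbon C1, and the trimethylsilyl group stands on C2.

What else has to change? In the drawn structures C9-C6 rises to a double bond while C6-C2 drops to a single bond. At the other end, N7-C1 is drawn triple in the reactant and double in the product, and C1-O3 rises to a double bond. The product is `C[Si](C)(C)[C@H:2]([CH:6]=[CH2:9])[N:7]=[C:1]=[O:3]`, with N7 and the silyl group both on C2.

How are the reacting atoms arranged at the saddle point? C2, C6, C9, O3, C1 and N7 form a ring of six atoms there. The saddle point and the minima on both sides were optimised at B3LYP-D3(BJ)/def2-SVP in the gas phase, and every further level is a single point on those structures.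

How high is the barrier, and how does its value depend on the level named with it? A convention comes before any energy: unless something else is named, an energy here is an electronic energy at B3LYP-D3(BJ)/def2-SVP in the gas phase, and a barrier is counted from the reactant at its lowest located minimum. For the cyanate, keeping the structures of the saddle point and of the minima on both sides as B3LYP-D3(BJ)/def2-SVP gave them, the barrier in electronic energy above the reactant at its lowest located minimum in the gas phase is 11.7 kcal/mol at B3LYP-D3(BJ)/def2-SVP, 10.7 kcal/mol at B3LYP-D3(BJ)/def2-TZVP, 19.1 kcal/mol at M06-2X/6-311+G(d,p), 19.6 kcal/mol at M06-2X/def2-TZVP, 16.8 kcal/mol at ωB97X-D/6-311+G(d,p) and 18.5 kcal/mol at ωB97X-D/def2-SVP.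

What is the energy of the isocyanate relative to the cyanate? The geometry's own level yields a reaction energy in electronic energy between the separate, relaxed molecules of the two sides at B3LYP-D3(BJ)/def2-SVP in the gas phase that comes to -30.9 kcal/mol. With the other basis set the calculation gives a reaction energy in electronic energy between the separate, relaxed molecules of the two sides at B3LYP-D3(BJ)/def2-TZVP//B3LYP-D3(BJ)/def2-SVP in the gas phase that comes to -28.3 kcal/mol. The next two levels give a reaction energy in electronic energy between the separate, relaxed molecules of the two sides at M06-2X/6-311+G(d,p)//B3LYP-D3(BJ)/def2-SVP in the gas phase that comes to -25.6 kcal/mol and a reaction energy in electronic energy between the separate, relaxed molecules of the two sides at M06-2X/def2-TZVP//B3LYP-D3(BJ)/def2-SVP in the gas phase that comes to -25.4 kcal/mol. The remaining two give a reaction energy in electronic energy between the separate, relaxed molecules of the two sides at ωB97X-D/6-311+G(d,p)//B3LYP-D3(BJ)/def2-SVP in the gas phase that comes to -28.4 kcal/mol and a reaction energy in electronic energy between the separate, relaxed molecules of the two sides at ωB97X-D/def2-SVP//B3LYP-D3(BJ)/def2-SVP in the gas phase that comes to -31.0 kcal/mol.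

What are the shifts of the barrier against the geometry's own level? According to the calculation, going from B3LYP-D3(BJ)/def2-SVP to M06-2X/6-311+G(d,p)//B3LYP-D3(BJ)/def2-SVP, in electronic energy in the gas phase, raises the barrier, counted from the reactant at its lowest located minimum, by 7.4 kcal/mol. On the same structures, going from B3LYP-D3(BJ)/def2-SVP to M06-2X/def2-TZVP//B3LYP-D3(BJ)/def2-SVP, in electronic energy in the gas phase, raises the barrier, counted from the reactant at its lowest located minimum, by 7.9 kcal/mol. Then, going from B3LYP-D3(BJ)/def2-SVP to ωB97X-D/6-311+G(d,p)//B3LYP-D3(BJ)/def2-SVP, in electronic energy in the gas phase, raises the barrier, counted from the reactant at its lowest located minimum, by 5.0 kcal/mol. Finally, going from B3LYP-D3(BJ)/def2-SVP to ωB97X-D/def2-SVP//B3LYP-D3(BJ)/def2-SVP, in electronic energy in the gas phase, raises the barrier, counted from the reactant at its lowest located minimum, by 6.8 kcal/mol.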